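The forecaster saw the two drawn reactants, the two drawn products and the bonds that change between them; it saw no computed length, no bond order and no energy. The reactants are `C/[N:6]=[N:8]/N` and `O[CH:4]([OH:3])[CH3:1]`, and the products are `O[CH:4]=[O:3]` and `C[N:6]([NH:8]N)[CH3:1]`. In the reactant H3 is bonded to O3, and the methyl carbon C1 is bonded to C4, the carbon that carries both hydroxyl groups. In the products O3-H3 breaks and C4-C1 breaks, while H3-N8 forms and C1-N6 forms. The bond C4-O3 rises to a double bond, and N8-N6 drops to a single bond. The reacting atoms C1, C4, O3, H3, N8 and N6 form a ring of six atoms at the transition state.

The forecaster reasoned that handing a methyl carbon from C4 to N6 inside such a ring would be costly, since the ring should forbid a collinear attack from the rear of C1. It expected C1 to take on a five-coordinate arrangement between its two partners. The forecaster thought that the amino group on N8 would feed electron density into the nitrogen-nitrogen double bond and should add something to the cost. From these arguments the forecaster concluded that the barrier should be very high. On the geometry, the forecaster argued that the hydrogen should move easily and would sit close to N8 at the transition state. It reasoned that negative character growing on O3 would push the methyl group off C4, and that C1 would then lie as a flattened unit at a long distance from N6. The forecaster judged that a nearly transferred hydrogen and a partly formed heavy-atom bond should give a central transition state.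

Bond orders (Wiberg, IAO basis) and IAO charges are ours, at B3LYP-D3(BJ)/def2-SVP on the geometries of the RGD1 data set. The saddle point and the energies are that set's own: electronic energies at B3LYP-D3/TZVP in the gas phase, each side as the set optimised it, each molecule on its own. The set assigned the saddle point to this reaction with a trained classifier, and it reports no path followed from it at a DFT level.

The hydrogen comes up for inspection at once. The optimised saddle point has an H3-N8 distance of 1.10 Å at the transition state, and the forecast of 1.10 Å for H3-N8 was exactly right, which counts as a hit. The bond that H3 gives up shows an O3-H3 distance of 1.43 Å. The methyl carbon is the next question. Between C1 and its new partner the geometry shows a C1-N6 distance of 2.41 Å. For this distance, the forecast of 2.15 Å for C1-N6 was 0.26 Å too short. On the side of its old partner the structure has a C4-C1 distance of 2.25 Å.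

The bond orders describe the same picture in another measure. For the two new bonds, the bond order of C1-N6 at the transition state, 0.30, is smaller than that of H3-N8, 0.65. For the two bonds that break, the bond order of C4-C1 at the transition state, 0.42, is larger than that of O3-H3, 0.23. Expressed as shares of each bond's change: H3-N8 has made 72% of its change in bond order at the transition state, and C1-N6 has made 30% of its change in bond order. On the breaking side, O3-H3 has made 74% of its change in bond order, and C4-C1 has made 57% of its change in bond order. At the transition state, C4-C1 is further along than C1-N6. The two bonds that only change their order show a C4-O3 bond order of 1.44 at the transition state and an N8-N6 bond order of 1.49. The analysis also yields a synchronicity of 0.83 at the transition state. On average the four forming and breaking bonds stand at 58% of their change in bond order at the transition state. On the position of the saddle point, the blind forecast that the transition state would be central holds: the transition state is central.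

The energies come last. Between the two sides the data set has a reaction energy of 7.8 kcal/mol. The way back has a reverse barrier of 61.4 kcal/mol above the separate products. In the forward direction the calculation finds a 69.2 kcal/mol barrier above the separate reactants; the blind forecast of 75.0 kcal/mol for the barrier was 5.8 kcal/mol too high.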